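How high is the barrier of the step `O=[N+]([O-])c1cccc([C@:9]23[CH:11]=[CH:10][C@H:3]([CH:2]=[CH:5]2)[CH2:7][CH2:4]3)c1>>O=[N+]([O-])c1cccc(-[c:9]2[cH:11][cH:10][cH:3][cH:2][cH:5]2)c1.[CH2:7]=[CH2:4]`, and how does that number depend on its starting point, the level of theory and the medium?

A nitrophenyl group sits on the bridgehead C9, with its nitro group meta to that link, and the other bridgehead, C3, carries a hydrogen. Three bridges join C9 and C3: the saturated pair C4 and C7, and the two doubly bonded pairs C11-C10 and C2-C5. As drawn, C9-C4 and C3-C7 break, C7-C4 rises to a double bond, and C9, C11, C10, C3, C2 and C5 end as a benzene ring bound to the nitrophenyl ring.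

The step drawn here, read from left to right, is a retro-Diels-Alder loss of an alkene from a bicyclooctadiene to an arene.

From the structures one would expect both bridge bonds to stretch in concert. The forecaster pictured a single saddle point with the new ring only partly aromatic, and it judged the barrier from that picture. The forecaster judged the nitro group too remote to change the barrier much. The forecaster reasoned that the new arene ring should supply the driving force. It expected the loss of two sigma bonds to offset part of that gain. It concluded that the fragmentation should run downhill but not dramatically, since the reactant would already hold two double bonds.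

Energies are given in electronic energy at ωB97M-V/def2-TZVP//B3LYP-D3(BJ)/def2-SVP in the gas phase, unless something else is named, and a barrier is counted from the reactant at its lowest located minimum. The step has to clear a barrier in electronic energy above the reactant at its lowest located minimum at ωB97M-V/def2-TZVP//B3LYP-D3(BJ)/def2-SVP in the gas phase that comes to 34.1 kcal/mol. On the height of the climb, the blind forecast of 36.0 kcal/mol for the barrier in electronic energy above the reactant at its lowest located minimum at ωB97M-V/def2-TZVP//B3LYP-D3(BJ)/def2-SVP in the gas phase was 1.9 kcal/mol too high, which counts as a hit.

The minimum at the reactant end of the path offers a second starting point, and from it the calculation reports a barrier in electronic energy above the minimum at the reactant end of the path at ωB97M-V/def2-TZVP//B3LYP-D3(BJ)/def2-SVP in the gas phase that comes to 32.9 kcal/mol.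

The level of theory comes next, and on the geometries optimised at B3LYP-D3(BJ)/def2-SVP, the saddle point's and those of the minima on both sides, the barrier in electronic energy above the reactant at its lowest located minimum in the gas phase comes to 26.7 kcal/mol at B3LYP-D3(BJ)/def2-SVP, 27.4 kcal/mol at B3LYP/6-31G(d), 24.3 kcal/mol at B3LYP-D3(BJ)/def2-TZVP, 30.8 kcal/mol at M06-2X/def2-TZVP and 34.1 kcal/mol at ωB97M-V/def2-TZVP. Three comparisons take the geometry's own level as their reference. Taking them in turn, set against B3LYP-D3(BJ)/def2-SVP, B3LYP/6-31G(d)//B3LYP-D3(BJ)/def2-SVP moves the barrier, counted from the reactant at its lowest located minimum, by 0.6 kcal/mol, which counts as about the same, both in electronic energy in the gas phase. Next, set against B3LYP-D3(BJ)/def2-SVP, B3LYP-D3(BJ)/def2-TZVP//B3LYP-D3(BJ)/def2-SVP lowers the barrier, counted from the reactant at its lowest located minimum, by 2.5 kcal/mol, both in electronic energy in the gas phase. The third comparison completes the set: set against B3LYP-D3(BJ)/def2-SVP, M06-2X/def2-TZVP//B3LYP-D3(BJ)/def2-SVP raises the barrier, counted from the reactant at its lowest located minimum, by 4.1 kcal/mol, both in electronic energy in the gas phase.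

For acetonitrile, going from the gas phase to a conductor-like polarizable continuum model of acetonitrile at B3LYP-D3(BJ)/def2-SVP, in electronic energy, moves the barrier, counted from the reactant at its lowest located minimum, by 0.7 kcal/mol, which counts as about the same; likewise, going from the gas phase to the SMD (solvation model based on density) continuum model of acetonitrile at B3LYP-D3(BJ)/def2-SVP, in electronic energy, moves the barrier, counted from the reactant at its lowest located minimum, by 0.3 kcal/mol, which counts as about the same. For toluene, going from the gas phase to a conductor-like polarizable continuum model of toluene at B3LYP-D3(BJ)/def2-SVP, in electronic energy, moves the barrier, counted from the reactant at its lowest located minimum, by 0.4 kcal/mol, which counts as about the same; likewise, going from the gas phase to the SMD (solvation model based on density) continuum model of toluene at B3LYP-D3(BJ)/def2-SVP, in electronic energy, moves the barrier, counted from the reactant at its lowest located minimum, by 0.3 kcal/mol, which counts as about the same.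

What remains is where the step leads. The blind forecast of -12.0 kcal/mol for the reaction energy in electronic energy between the separate, relaxed molecules of the two sides at ωB97M-V/def2-TZVP//B3LYP-D3(BJ)/def2-SVP in the gas phase was 10.6 kcal/mol too low. The step comes with a reaction energy of -1.4 kcal/mol in electronic energy between the separate, relaxed molecules of the two sides at ωB97M-V/def2-TZVP//B3LYP-D3(BJ)/def2-SVP in the gas phase. The path itself has a reaction energy of -6.1 kcal/mol in electronic energy between the minima at the two ends of the path at ωB97M-V/def2-TZVP//B3LYP-D3(BJ)/def2-SVP in the gas phase. The geometry's own level yields a reaction energy of -12.4 kcal/mol in electronic energy between the minima at the two ends of the path at B3LYP-D3(BJ)/def2-SVP in the gas phase.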